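`C[c:2]1o[c:8](N)[cH:4][cH:9]1`

A methyl group sits on C2 and an amino group on C8 in the substituted furan on the left of `C[c:2]1o[c:8](N)[cH:4][cH:9]1>>C[C@@:2]12O[C@:8]1(N)[CH:4]=[CH:9]2`. A class here gathers steps in which the same bonds change; in this step a carbon-carbon bond forms, an aromatic carbon-carbon bond becomes a double bond, two aromatic carbon-carbon bonds become single bonds and two aromatic carbon-oxygen bonds become single bonds; its fellow members are steps that start from one molecule, from a public data set, recomputed here. The class takes in which changing bonds share an atom and leaves out all else in a structure; in size the members go up to 10 non-hydrogen atoms. C2 and C8 are the two ring carbons bonded to the oxygen, and neither bears a hydrogen. C4 is joined to C8, C9 is joined to C2, and C4 and C9 are joined to each other; each of these two carbons bears one hydrogen. The furan as drawn has its double bonds at C2-C9 and C8-C4, with C4-C9 as the single bond that links them. The product has the same atoms as the reactant and is its isomer. C8-C2 forms, a bond across the ring between the two substituted carbons. C8-C4 drops to a single bond and C2-C9 drops to a single bond. C4-C9 rises to a double bond. The product `C[C@:2]12[CH:9]=[CH:4][C@@:8]1(N)O2` is bicyclic: the new bond is shared by a three-membered ring of the oxygen, C2 and C8 and a four-membered ring of C2, C8, C4 and C9, which holds the double bond. C2 and C8 now each bear four non-hydrogen neighbours. In this class one molecule passes through the saddle point; its barriers here are measured from the minimum at the reactant end of the path, at B3LYP-D3(BJ)/def2-SVP, gas phase, on that level's own geometries and harmonic frequencies. No vibration is ever at rest; what all of them keep at absolute zero is the zero-point energy, and its change enters the barrier. With zero-point energy the barrier of this step reads 88.2 kcal/mol, in electronic energy 91.2 kcal/mol: they differ by the correction, -3.0 kcal/mol. Among 57 steps of this class the correction runs from -3.2 kcal/mol to -2.1 kcal/mol in four cases of five, with -2.8 kcal/mol as its median; the step told here lies inside that range. The rule to carry over: electronic barrier less 2.8 kcal/mol gives the barrier with zero-point energy, within 0.7 kcal/mol for at least four in five counted steps. Here: 91.2 kcal/mol less 2.8 kcal/mol leaves 88.4 kcal/mol, against 88.2 kcal/mol computed: 0.2 kcal/mol apart, inside the margin.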